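In `C[C@:2]1(c2ccncc2)[CH2:9][CH:8]=[N:4]1>>C/[C:2](c1ccncc1)=[N:4]/[CH:8]=[CH2:9]`, C2 carries a methyl group and a pyridyl group, the latter bonded through the ring carbon opposite the pyridine nitrogen. The reactant is a four-membered ring of three carbon atoms and one nitrogen atom. Within this ring C2 is joined to N4 and to C9, and its four different neighbours make it the one stereocentre of the molecule. C9, next to C2, is a methylene carbon with no substituent. C8 bears one hydrogen and is double-bonded to N4, and N4 carries no group beyond its two ring neighbours. The ring opens when C9-C2 breaks, and the cyclic skeleton becomes an open chain. In the same step C9-C8 rises to a double bond, with C9 now a terminal methylene carbon. N4-C2 rises to a double bond, and C2, now bound to three neighbours, is no longer a stereocentre. C8-N4 drops to a single bond, the one link between the two new double bonds.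

This reaction's class has a card (a summary in numbers, counted over reactions of one class), which rests on 46 reactions of our own computing; each is, as drawn, a four-electron ring opening of a 1-azetine; these reactions all start from a 1-azetine with a methoxy or phenyl group at position 2 and a group at position 4, or a 4-methyl-1-azetine with a second group at position 4; the card takes, of each reaction, the path that forms the new carbon-nitrogen double bond in the (Z) form. Electronic energies throughout, at ωB97M-V/def2-TZVP//B3LYP-D3(BJ)/def2-SVP in the gas phase; barriers are measured from the minimum at the reactant end of the path. 37.6 kcal/mol is the card's median barrier, and 35.7 kcal/mol to 41.6 kcal/mol holds eight of ten of its barriers. For a member left out, the estimate by the others' median lies 1.8 kcal/mol from its calculated barrier on the mean; it comes within two kcal/mol for 65% of the members. The card's estimate for this reaction, made without it, comes to 37.7 kcal/mol. Calculated, this reaction's barrier is 37.3 kcal/mol. Of the card's barriers eight in ten fill a range, and this one lies inside it. The estimate came out 0.4 kcal/mol too high, a miss smaller than the card's mean error of 1.8 kcal/mol. At the saddle point, C9-C2: between 2.15 Å and 2.19 Å in eight of ten of the card's reactions, 2.17 Å by the card's estimate, 2.17 Å in the calculation.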